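`[CH2:1]=[CH2:4].O=[CH:9]O`

C1-H9 and C4-C9 are the bonds to make, C9-H9 is the bond to break, and C4-C1 drops to a single bond, all in one reaction: `[CH2:1]=[CH2:4].O=[CH:9]O>>O=[C:9](O)[CH2:4][CH3:1]`. In this step a carbon-carbon bond forms, a carbon-hydrogen bond forms, a carbon-hydrogen bond breaks and a carbon-carbon double bond becomes a single bond; the steps of its class, steps that start from two molecules, taken from a public data set and computed anew, all share this pattern of bonds between the same elements. Of a structure only the changing bonds, and which of them have an atom in common, decide on membership; 10 non-hydrogen atoms is the largest member's size.

What do you have in front of you? Two molecules. One is ethylene, `[CH2:1]=[CH2:4]`: two carbons, C1 and C4, joined by a double bond, each bearing two hydrogens and nothing else. The other is formic acid, `O=[CH:9]O`. Its one carbon, C9, bears a doubly bonded oxygen, a hydroxyl group and the hydrogen H9. Which atom changes partners? Look at H9: on the left of the arrow it sits on C9, on the right it sits on C1. And where does C9 attach? At C4, the other end of the ethylene double bond. Which atoms make up the ring at the saddle point? There the reacting atoms C1, C4, C9 and H9 form a ring of four atoms. What is new in the product, propanoic acid, `[CH3:1][CH2:4][C:9](=O)O`? You now have a chain of three carbons: C1 bears three hydrogens, C4 bears two hydrogens and C9, and C9 bears C4 where it bore H9, beside its two oxygens.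

B3LYP-D3(BJ)/def2-SVP for energies, geometries and harmonic frequencies alike, ideal gases at 298.15 K and 1 atm each; in this class two molecules meet at the saddle point, and barriers count from the separated molecules. A free energy of activation holds more than the electronic barrier: the changes in zero-point energy and thermal enthalpy, and the entropy change times minus the temperature. In electronic energy the barrier is 74.2 kcal/mol, in free energy 84.3 kcal/mol: this step's correction comes to +10.1 kcal/mol. Two molecules become one unit at the saddle point, so free motion turns into vibration: the entropy term alone comes to +11.5 kcal/mol. Counted over 72 of the class's steps, the correction has a median of +12.5 kcal/mol; the middle four fifths reach from +10.0 kcal/mol to +14.5 kcal/mol; the step told here lies inside that range. Adding 12.5 kcal/mol to the electronic barrier of each of these steps gave the one in free energy to within 2.5 kcal/mol in at least four cases in five: the margin to keep. 74.2 kcal/mol plus 12.5 kcal/mol makes 86.7 kcal/mol; computed: 84.3 kcal/mol; the gap, 2.4 kcal/mol, lies inside the margin.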